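`N#C[C:5]1=[CH:9]CC[CH:1]=[CH:6]1.N#C[CH:2]=[CH2:7]`

Student: How high is the barrier of this cycloaddition, and how far does the number depend on the level named beside it?

Tutor: Begin with the ring of atoms in which the bonds change. At the saddle point the reacting atoms form a ring of six: C1, C6, C5 and C9 from the diene `N#CC1=CCCC=C1`, and C2 and C7 from the alkene `C=CC#N`. With labels the step reads `N#C[C:5]1=[CH:9]CC[CH:1]=[CH:6]1.N#C[CH:2]=[CH2:7]>>N#C[C:5]1=[CH:6][C@H:1]2CC[C@@H:9]1[CH2:7][C@@H:2]2C#N`. In the diene, C5 carries a cyano group and is double-bonded to C9, while C6 is double-bonded to C1; C5 and C6 are joined by a single bond. In the alkene, C2 carries the cyano group and C7 is the methylene end.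

Now follow the bonds. C9-C7 forms, and C1-C2 forms, so the alkene bridges the two ends of the diene and a bicyclic product results, `N#C[C:5]1=[CH:6][C@H:1]2CC[C@@H:9]1[CH2:7][C@@H:2]2C#N`. C9-C5 drops to a single bond, and so does C6-C1. C7-C2 drops to a single bond as well. C5-C6 rises to a double bond, which in the product still carries the cyano group on C5. The transition state found is the exo one.

What do we need before any energy is named? A convention: the level is B3LYP-D3(BJ)/def2-SVP in the gas phase and the energies are given in electronic energy, unless something else is named; a barrier is counted from the separated molecules. The saddle point and the minima on both sides were optimised at that level alone, and every other level is a single point on those structures. The open questions are these. How high is the barrier at the geometry's own level? What does each of the other levels give? And by how much, and which way, does each differ from the geometry's own?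

For the geometry's own level the calculation gives a 10.9 kcal/mol barrier in electronic energy above the separated molecules at B3LYP-D3(BJ)/def2-SVP in the gas phase. Take away the dispersion term and you have a 20.8 kcal/mol barrier in electronic energy above the separated molecules at B3LYP/def2-SVP//B3LYP-D3(BJ)/def2-SVP in the gas phase. On that pair, at B3LYP-D3(BJ)/def2-SVP, in electronic energy, the D3(BJ) dispersion term lowers the barrier, counted from the separated molecules, by 9.9 kcal/mol.

Next, the other levels in turn. One single point yields a 9.1 kcal/mol barrier in electronic energy above the separated molecules at PBE0-D3(BJ)/def2-SVP//B3LYP-D3(BJ)/def2-SVP in the gas phase. Another comes to a 15.7 kcal/mol barrier in electronic energy above the separated molecules at M06-2X/6-311+G(d,p)//B3LYP-D3(BJ)/def2-SVP in the gas phase. The remaining one has a 17.5 kcal/mol barrier in electronic energy above the separated molecules at ωB97X-D/6-311+G(d,p)//B3LYP-D3(BJ)/def2-SVP in the gas phase.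

The reaction energies belong in a paragraph of their own. The optimised structures show a -37.9 kcal/mol reaction energy in electronic energy between the separate, relaxed molecules of the two sides at B3LYP-D3(BJ)/def2-SVP in the gas phase. Beside it stand a -29.1 kcal/mol reaction energy in electronic energy between the separate, relaxed molecules of the two sides at B3LYP/def2-SVP//B3LYP-D3(BJ)/def2-SVP in the gas phase and a -48.0 kcal/mol reaction energy in electronic energy between the separate, relaxed molecules of the two sides at PBE0-D3(BJ)/def2-SVP//B3LYP-D3(BJ)/def2-SVP in the gas phase. The two remaining levels have a -39.8 kcal/mol reaction energy in electronic energy between the separate, relaxed molecules of the two sides at M06-2X/6-311+G(d,p)//B3LYP-D3(BJ)/def2-SVP in the gas phase and a -40.5 kcal/mol reaction energy in electronic energy between the separate, relaxed molecules of the two sides at ωB97X-D/6-311+G(d,p)//B3LYP-D3(BJ)/def2-SVP in the gas phase.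

Only now the shifts of the barrier, in the same order. Going from B3LYP-D3(BJ)/def2-SVP to PBE0-D3(BJ)/def2-SVP//B3LYP-D3(BJ)/def2-SVP, in electronic energy in the gas phase, lowers the barrier, counted from the separated molecules, by 1.8 kcal/mol. Going from B3LYP-D3(BJ)/def2-SVP to M06-2X/6-311+G(d,p)//B3LYP-D3(BJ)/def2-SVP, in electronic energy in the gas phase, raises the barrier, counted from the separated molecules, by 4.8 kcal/mol. Going from B3LYP-D3(BJ)/def2-SVP to ωB97X-D/6-311+G(d,p)//B3LYP-D3(BJ)/def2-SVP, in electronic energy in the gas phase, raises the barrier, counted from the separated molecules, by 6.6 kcal/mol.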